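The diene `[CH2:8]=[CH:6][C:7](=[CH2:2])F` carries fluorine on C7, an internal carbon, and its two ends, C2 and C8, are plain methylene ends. Its partner is either `O=C/[CH:4]=[CH:3]/Cl` or `O=C/[CH:4]=[CH:3]/C(F)(F)F`. Both partners hold an aldehyde group on C4, and they differ only in what stands on C3: chlorine in the chloro member, a trifluoromethyl group in the other. Two bonds form, C2-C3 and C8-C4, and a ring of six atoms closes. C6-C7 rises to a double bond, while C8-C6, C7-C2 and C4-C3 each drop to a single bond. The varied group therefore sits directly on an atom that gains a bond, and the aldehyde group sits on its neighbour.

One would expect both groups to draw electron density out of the aldehyde partner and to deepen its acceptor character. The forecaster reasoned that chlorine would hand some of that density back through its lone pairs. The forecaster argued that the trifluoromethyl group would withdraw purely and would lower the acceptor orbital further. Its extra size on C3 would count against it, and the forecaster judged that this cost would stay small. The forecaster concluded that the trifluoromethyl member would have the lower barrier, and that the margin would be small because chlorine should itself activate the partner respectably.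

Unless something else is named, an energy here is an electronic energy at ωB97M-V/def2-TZVP on geometries from B3LYP-D3(BJ)/def2-SVP in the gas phase, and a barrier is counted from the separated molecules. On the direction of the effect, the blind forecast that the trifluoromethyl member would have the lower barrier holds: the barrier in electronic energy above the separated molecules at ωB97M-V/def2-TZVP//B3LYP-D3(BJ)/def2-SVP in the gas phase for the chloro member, 18.9 kcal/mol, is higher than that for the trifluoromethyl member, 15.1 kcal/mol. The blind forecast of 1.5 kcal/mol for the gap by which the trifluoromethyl member would lie below the other, both barriers taken in electronic energy above the separated molecules at ωB97M-V/def2-TZVP//B3LYP-D3(BJ)/def2-SVP in the gas phase, came out 2.3 kcal/mol too small. Written as a plain difference, the barrier in electronic energy above the separated molecules at ωB97M-V/def2-TZVP//B3LYP-D3(BJ)/def2-SVP in the gas phase of the chloro member lies 3.8 kcal/mol above that of the trifluoromethyl member.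

What does the transition state of each member look like? The bond orders are of Wiberg's kind, in the IAO basis, at B3LYP-D3(BJ)/def2-SVP. The varied group stands on C3. The bonds to look at are C2-C3, which closes at that very atom, and C8-C4, which closes at its neighbour. The calculation finds that C2-C3 at the transition state of the chloro member, 2.05 Å, is shorter than C8-C4, 2.55 Å, and C2-C3 is further along than C8-C4 at the transition state of the chloro member. Turning to the other member, C2-C3 at the transition state of the trifluoromethyl member, 2.07 Å, is shorter than C8-C4, 2.58 Å, and at the transition state of the trifluoromethyl member, C8-C4 is less advanced than C2-C3. The two members are about the same in the C2-C3 distance, the share of its change in bond order that C8-C4 has made and the share of its change in bond order that C2-C3 has made, all at the transition state. On the position along the path, the transition state is early in both members.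

Where the step ends, the reaction energy in electronic energy between the separate, relaxed molecules of the two sides at ωB97M-V/def2-TZVP//B3LYP-D3(BJ)/def2-SVP in the gas phase for the trifluoromethyl member, -49.8 kcal/mol, is lower than that for the chloro member, -47.4 kcal/mol. A second pair of barriers closes the comparison, and the barrier in electronic energy above the separated molecules at B3LYP-D3(BJ)/def2-SVP in the gas phase for the chloro member, 11.8 kcal/mol, is higher than that for the trifluoromethyl member, 7.1 kcal/mol.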